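Seeing `O=c1o[cH:8][cH:3][cH:7][cH:4]1.COC[CH:6]=[CH2:1]>>COC[C@@H:6]1[C@H:4]2C(=O)O[C@H:8]([CH:3]=[CH:7]2)[CH2:1]1`, the forecaster reasoned that the ring would serve as the four-carbon unit and that the double bond of the ether would serve as the two-carbon unit. As drawn, from left to right, this step is a Diels-Alder reaction of a 2-pyrone with an alkene. Partner A is `O=c1[cH:4][cH:7][cH:3][cH:8]o1`, which bears C3, C4, C7 and C8, and partner B is `[CH2:1]=[CH:6]COC`, which bears C1 and C6.

The ring of partner A has six atoms, five of them carbon and one oxygen, and it carries a carbonyl group. Its carbonyl carbon is bonded to the ring oxygen and to C4, and the ring oxygen is also bonded to C8. From C8 the ring runs on through C3 and C7 to C4. In partner B, C6 bears the methoxymethyl group and C1 is a methylene end. Two bonds form, C4-C6 and C8-C1, and C6-C1 drops to a single bond. Drawn with alternating bonds, the ring has C4-C7 and C3-C8 as its double bonds; each drops to a single bond, and C7-C3 rises to a double bond. The product is `COC[C@H:6]1[CH2:1][C@H:8]2[CH:3]=[CH:7][C@@H:4]1C(=O)O2`, in which the carbonyl carbon and the ring oxygen still link C4 to C8.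

The forecaster mistakenly reasoned that the enol-ether character of C8 would make it the electron-rich end and that conjugation with the carbonyl would make C4 the electron-poor end; in this pyrone C4 is in fact the electron-rich end and C8 the electron-poor one. It expected the bond from C8 to the unsubstituted C1 to be the shorter of the two at the transition state. It expected C4-C6 to be the longer one, given what it took to be a poorer electronic match and given the substituent on C6. The forecaster expected a sluggish step because the ring would have to give up its own stabilisation and because the alkene would bring no activation. It reasoned that the climb from the complex of the two partners should be correspondingly high. The forecaster pictured a central transition state with moderate pyramidalization. It expected the saddle point to lie neither especially early nor especially late.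

The calculation locates a saddle point with a single imaginary frequency of 495i cm-1, and the path runs in one stage. How long are the new bonds at this point? The optimised structure has C8-C1 at 2.12 Å at the transition state. The forecast of 2.15 Å for C8-C1 was 0.03 Å too long, which counts as a hit. The second new bond stands at C4-C6 at 2.31 Å. The forecast of 2.35 Å for C4-C6 was 0.04 Å too long, which counts as a hit. The product carries C4-C6 at 1.57 Å at the product end of the path and C8-C1 at 1.54 Å.

The charges are IAO charges and the bond orders are of Wiberg's kind, in the IAO basis, at B3LYP-D3(BJ)/def2-SVP. How far has the bonding come at the saddle point? The new bonds appear as C4-C6 with a bond order of 0.32 at the transition state and C8-C1 with a bond order of 0.42. Inside the ring stand C7-C3 with a bond order of 1.48, C4-C7 with a bond order of 1.38 and C3-C8 with a bond order of 1.34. Partner B contributes C6-C1 with a bond order of 1.48. In terms of progress, C4-C6 stands at 34% of its change in bond order, and C8-C1 stands at 43% of its change in bond order. The two forming bonds have made 39% of their change in bond order on average, with a synchronicity of 0.89 at the transition state. The blind forecast that the transition state would be central does not hold: the saddle point is early.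

The motion across the saddle point divides as well: C4-C6 makes up 41% of the stretching of the two forming bonds in the imaginary mode, and C8-C1 makes up 59% of the stretching of the two forming bonds in the imaginary mode. Electrons also pass between the molecules: partner B has given up 0.04 e of charge at the transition state, and partner A has taken up 0.04 e of charge at the transition state.

Next come the energies. What follows is electronic energy at ωB97M-V/def2-TZVP on geometries from B3LYP-D3(BJ)/def2-SVP in the gas phase, with each barrier counted from the complex of the two partners, wherever nothing else is named. Which orbital pair lies closest? Partner A has the HOMO of partner A at -6.7 eV at B3LYP-D3(BJ)/def2-SVP and the LUMO of partner A at -1.9 eV at B3LYP-D3(BJ)/def2-SVP. Partner B has the HOMO of partner B at -7.0 eV at B3LYP-D3(BJ)/def2-SVP and the LUMO of partner B at 0.0 eV at B3LYP-D3(BJ)/def2-SVP. Across the two molecules, the gap from the HOMO of partner B to the LUMO of partner A at B3LYP-D3(BJ)/def2-SVP, 5.1 eV, is smaller than the gap from the HOMO of partner A to the LUMO of partner B at B3LYP-D3(BJ)/def2-SVP, 6.8 eV.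

What does reaching the saddle point cost each molecule? Partner A requires 20.9 kcal/mol of electronic energy to distort partner A into its transition-state shape at B3LYP-D3(BJ)/def2-SVP in the gas phase. Partner B requires 13.0 kcal/mol of electronic energy to distort partner B into its transition-state shape at B3LYP-D3(BJ)/def2-SVP in the gas phase. Set against these costs stands an electronic interaction energy of -19.0 kcal/mol between the two distorted partners at the transition state at B3LYP-D3(BJ)/def2-SVP in the gas phase. The whole path carries a reaction energy of -27.6 kcal/mol in electronic energy between the minima at the two ends of the path at ωB97M-V/def2-TZVP//B3LYP-D3(BJ)/def2-SVP in the gas phase. From the isolated molecules, the calculation places the saddle point at a barrier of 15.0 kcal/mol in electronic energy above the separated molecules at B3LYP-D3(BJ)/def2-SVP in the gas phase. The step itself has a barrier of 23.7 kcal/mol in electronic energy above the complex of the two partners at ωB97M-V/def2-TZVP//B3LYP-D3(BJ)/def2-SVP in the gas phase. The blind forecast of 26.0 kcal/mol for the barrier in electronic energy above the complex of the two partners at ωB97M-V/def2-TZVP//B3LYP-D3(BJ)/def2-SVP in the gas phase was 2.3 kcal/mol too high.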